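`[N-:2]=[N+:7]=[N-:3].C[CH:8](C)[Br:1]`

Notes to self on the azide displacement. Bonds that matter: N2-C8 forms and C8-Br1 breaks. Everything else in the carbon skeleton stays as drawn.

The whole reaction with labels is `[N-:2]=[N+:7]=[N-:3].C[CH:8](C)[Br:1]>>C[CH:8](C)[N:2]=[N+:7]=[N-:3].[Br-:1]`. The incoming partner is `[N-:2]=[N+:7]=[N-:3]`, a chain of three nitrogens with N7 in the middle, carrying the formal positive charge, and N2 and N3 at the ends, each with a formal negative charge. The two ends are alike as drawn, and the labels simply fix which one becomes attached to carbon. The other partner is `C[CH:8](C)[Br:1]`. Its carbon C8 carries two methyl groups, one hydrogen and the bromine Br1. In the products, `C[CH:8](C)[N:2]=[N+:7]=[N-:3]` has N2 attached to C8 and without a formal charge, while `[Br-:1]` leaves with the negative charge. So the charge that starts on the nitrogen chain ends on bromide, and the overall charge is unchanged.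

Questions I want answered as I walk along the path. How are the two changing bonds placed at a point near the reactant end, and what does that point cost in energy? Where along the path does the transition state lie, and how high is it? Do the two bonds change together, or one after the other? What do the lengths look like near the product end?

Two conventions have to be fixed for the notes, once each. On bond orders: bond orders are Wiberg bond orders in the IAO basis. On energies: energies are given in electronic energy at B3LYP-D3(BJ)/ma-def2-SVP (with p functions on hydrogen) in a conductor-like polarizable continuum model of acetonitrile, unless something else is named, and a barrier is counted from the complex of the two partners; the geometries were optimised in that medium too.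

Start near the reactant end and look at the two distances around C8, the one to nitrogen and the one to bromine, with their bond orders. The calculation finds that at 23% of the stretch of the path in which the bonds change the electronic energy at B3LYP-D3(BJ)/ma-def2-SVP (with p functions on hydrogen) in a conductor-like polarizable continuum model of acetonitrile is 9.5 kcal/mol above the complex of the two partners, with N2-C8 at 2.77 Å (bond order 0.06), C8-Br1 at 2.44 Å (0.62).

Next thing to locate is the top of the profile. In the computed path, the transition state comes at 47% of the stretch of the path in which the bonds change. The height of that top is a barrier in electronic energy above the complex of the two partners at B3LYP-D3(BJ)/ma-def2-SVP (with p functions on hydrogen) in a conductor-like polarizable continuum model of acetonitrile that comes to 12.8 kcal/mol. The same geometries, re-evaluated with a second functional, give a barrier in electronic energy above the complex of the two partners at ωB97M-V/def2-TZVP//B3LYP-D3(BJ)/ma-def2-SVP (with p functions on hydrogen) in a conductor-like polarizable continuum model of acetonitrile that comes to 17.3 kcal/mol. I keep both numbers side by side in these notes and use the path's own level for the points along it.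

Now the question of sequence. The thing to compare is how far each of the two bonds at C8 has come in its own change as the path runs on. By the bond orders, along the path N2-C8 lags behind C8-Br1. To pin that to positions on the path, C8-Br1 is half changed at 38% of the stretch of the path in which the bonds change, and N2-C8 is half changed at 70% of that stretch.

Finally the product end. What to look at here is again the pair of distances at C8, now with nitrogen as the close neighbour and bromide as the departing one, plus the energy relative to the starting complex. Near the end of the computed path, at 97% of the stretch of the path in which the bonds change the electronic energy at B3LYP-D3(BJ)/ma-def2-SVP (with p functions on hydrogen) in a conductor-like polarizable continuum model of acetonitrile is 10.7 kcal/mol below the complex of the two partners, with N2-C8 at 1.64 Å (bond order 0.81), C8-Br1 at 3.18 Å (0.02).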